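Student: How high is the barrier for this step, and how far does the number differ from one level of theory to another?

Tutor: Look at the step as drawn, `COC(=O)C[N+:5](=[CH2:1])[O-:7].c1ccc([C:2]#[CH:6])nc1>>COC(=O)C[N:5]1[CH2:1][C:2](c2ccccn2)=[CH:6][O:7]1`, and begin with the groups on the reacting atoms. In the first molecule, C1 is a methylene end, joined to N5 by a double bond. N5 bears the formal positive charge, and it also carries a methylene group that leads to the methyl ester group. O7 is bonded to N5 and bears the formal negative charge. In the second molecule, C2 and C6 are joined by a triple bond. C6 bears a hydrogen, and C2 bears the pyridine ring, attached at the ring carbon next to the ring nitrogen.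

Now compare the two sides of the arrow. Two new bonds join the molecules, C1-C2 and O7-C6. C1-N5 drops to a single bond, and C2-C6 is drawn as a double bond in the product. The product holds a five-membered ring made of N5, C1, C2, C6 and O7, with the pyridine ring on C2 and the ester chain on N5.

As drawn, from left to right, this step is a 1,3-dipolar cycloaddition of a nitrone to an alkyne.

At the saddle point the reacting atoms form a five-membered ring. That saddle point and the minima on both sides were optimised at B3LYP-D3(BJ)/def2-SVP, and every other level here is a single point on those geometries. That leaves three open questions. What does each change of level do to the barrier? What do the barriers themselves come to? And what reaction energy does each level give?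

The setting, unless another is named: electronic energy, B3LYP-D3(BJ)/def2-SVP, the gas phase, with a barrier measured from the separated molecules.

Take the shifts now, beginning with the two levels that share a basis set and then the one with a basis set of its own. For the first of them, in electronic energy in the gas phase, the change from B3LYP-D3(BJ)/def2-SVP to B3LYP/6-31G(d)//B3LYP-D3(BJ)/def2-SVP raises the barrier, counted from the separated molecules, by 9.3 kcal/mol (this shift includes the effect of dropping the dispersion correction). With the second, another functional on that basis set, in electronic energy in the gas phase, the change from B3LYP-D3(BJ)/def2-SVP to M06-2X/6-31G(d)//B3LYP-D3(BJ)/def2-SVP raises the barrier, counted from the separated molecules, by 3.1 kcal/mol. For the third, in electronic energy in the gas phase, the change from B3LYP-D3(BJ)/def2-SVP to ωB97M-V/def2-TZVP//B3LYP-D3(BJ)/def2-SVP raises the barrier, counted from the separated molecules, by 6.8 kcal/mol.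

With the shifts told, turn to the barriers. The calculation starts from a barrier of 3.1 kcal/mol above the separated molecules, in electronic energy at B3LYP-D3(BJ)/def2-SVP in the gas phase. The first single point gives a barrier of 12.4 kcal/mol above the separated molecules, in electronic energy at B3LYP/6-31G(d)//B3LYP-D3(BJ)/def2-SVP in the gas phase. Next stands a barrier of 6.2 kcal/mol above the separated molecules, in electronic energy at M06-2X/6-31G(d)//B3LYP-D3(BJ)/def2-SVP in the gas phase. The third single point comes out as a barrier of 9.9 kcal/mol above the separated molecules, in electronic energy at ωB97M-V/def2-TZVP//B3LYP-D3(BJ)/def2-SVP in the gas phase.

What lies between the two sides of the step? The optimisation itself yields a reaction energy that comes to -59.2 kcal/mol between the separate, relaxed molecules of the two sides, in electronic energy at B3LYP-D3(BJ)/def2-SVP in the gas phase. The first single point gives a reaction energy that comes to -52.1 kcal/mol between the separate, relaxed molecules of the two sides, in electronic energy at B3LYP/6-31G(d)//B3LYP-D3(BJ)/def2-SVP in the gas phase. Next stands a reaction energy that comes to -64.9 kcal/mol between the separate, relaxed molecules of the two sides, in electronic energy at M06-2X/6-31G(d)//B3LYP-D3(BJ)/def2-SVP in the gas phase. The third single point comes out as a reaction energy that comes to -57.6 kcal/mol between the separate, relaxed molecules of the two sides, in electronic energy at ωB97M-V/def2-TZVP//B3LYP-D3(BJ)/def2-SVP in the gas phase.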